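`C[C:2]1(C)[C:8](=O)[O:5][C@H:6]1c1ccc([N+](=O)[O-])cc1`

Note to self, reading the drawing: C2 carries two methyl groups, C8 is a carbonyl carbon, and C6 carries one hydrogen and a benzene ring with a nitro group para to the point of attachment: `C[C:2]1(C)[C:8](=O)[O:5][C@H:6]1c1ccc([N+](=O)[O-])cc1>>C[C:2](C)=[CH:6]c1ccc([N+](=O)[O-])cc1.O=[C:8]=[O:5]`. As drawn, from left to right, this step is a loss of carbon dioxide from a beta-lactone ([2+2] cycloreversion to an alkene).

The reactant holds a four-membered ring beside the benzene ring. By labels, that ring runs from C2 to C8, from C8 to O5, from O5 to C6, and from C6 back to C2. O5 is the ring oxygen, with single bonds to its two carbon neighbours, and it is the ester oxygen of the lactone. C2 bears no hydrogen. C6 is the one stereocentre in the drawing.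

The product side is two separate molecules. One is the alkene `C[C:2](C)=[CH:6]c1ccc([N+](=O)[O-])cc1`, the other is carbon dioxide `O=[C:8]=[O:5]`. The ring atoms divide between them: C2 and C6 end up in the alkene, C8 and O5 in carbon dioxide.

Now the bonds. C2-C8 breaks. C6-O5 breaks. These two broken bonds share no atom. C2-C6 rises to a double bond, and that is the alkene's double bond. O5-C8 rises to a double bond, which gives C8 two double bonds to oxygen. In the alkene, C6 has no stereo mark any more. The two identical methyl groups on C2 leave the double bond with no cis-trans pair.

Both levels are run on one set of geometries, from B3LYP-D3(BJ)/def2-SVP; a reaction energy is the difference between the separate, relaxed molecules of the two sides; the energies are electronic, in the gas phase. This step's reaction energy is -16.7 kcal/mol at B3LYP/def2-SVP and -11.5 kcal/mol at B3LYP-D3(BJ)/def2-SVP: the reaction energy shifts by +5.2 kcal/mol. For this class (172 counted steps), shifts run from +3.4 kcal/mol to +4.8 kcal/mol in eight cases of ten, with a median of +4.2 kcal/mol; this step, one of those counted, lies over that span. Given a further step of the class, the class's rule gives its reaction energy at B3LYP-D3(BJ)/def2-SVP as the one at B3LYP/def2-SVP plus 4.2 kcal/mol, with a margin of 0.8 kcal/mol, that span's farthest reach from its median; that margin is on the change of level alone. Worked on this step, -16.7 kcal/mol plus 4.2 kcal/mol makes -12.5 kcal/mol, where B3LYP-D3(BJ)/def2-SVP gives -11.5 kcal/mol; the difference, 1.0 kcal/mol, is outside the margin.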